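Start with the bonds that have to be made and broken between the labelled atoms of `COc1cccc([C-:9]([CH:1]=[CH2:7])[N+:5]#[C:3]C)c1>>COc1cccc([C:9]2=[CH:1][CH2:7][C:3](C)=[N:5]2)c1`. The step drawn here, read from left to right, is a 1,5-electrocyclisation of a C-vinyl nitrile ylide. What do you have on the left? You have one open-chain molecule, whose only ring is a benzene ring. C9 carries the formal negative charge and N5 the formal positive charge. Three groups stand on C9: a phenyl ring with a methoxy group meta to C9, a vinyl group made of C1 and C7, and N5. C1 bears one hydrogen, and C7 is the methylene end of the vinyl group. N5 is joined to C9 by a single bond and to C3 by a triple bond, and C3 carries a methyl group. Where are the two atoms that have to meet? Follow the chain C7, C1, C9, N5, C3: they are its two ends, so a ring closes when they join. Which bonds change as drawn? C3-C7 forms, and it is the only bond that forms. No bond breaks, and no hydrogen moves. C1-C7 drops to a single bond, and C9-C1 rises to a double bond. C3-N5 goes from a triple bond to a double bond. C9-N5 is drawn single on both sides of the arrow. And what is new on the right? The formal charges are gone, and the neutral product has a five-membered ring with one nitrogen and two double bonds, in which C7 is now a ring methylene.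

Gas phase, electronic energies, barriers from the reactant at its lowest located minimum; the geometries come from B3LYP-D3(BJ)/def2-SVP. At B3LYP-D3(BJ)/def2-SVP this step's barrier is 11.7 kcal/mol, at B3LYP-D3(BJ)/def2-TZVP 11.0 kcal/mol: a move by -0.7 kcal/mol. Among the 39 steps of its class computed alike the median move is -0.7 kcal/mol; between -1.1 kcal/mol and -0.5 kcal/mol lie eight of ten: this step lies inside that span. A next step of this class computed alike: its barrier at B3LYP-D3(BJ)/def2-SVP plus the class's median, give or take 0.4 kcal/mol, is what to expect at B3LYP-D3(BJ)/def2-TZVP: it held in eight of ten or more of these steps. On this step itself 11.7 kcal/mol with the median added gives 11.0 kcal/mol, 0.0 kcal/mol from the 11.0 kcal/mol at B3LYP-D3(BJ)/def2-TZVP: within that allowance; taken as it is, the barrier at B3LYP-D3(BJ)/def2-SVP misses that at B3LYP-D3(BJ)/def2-TZVP by 0.7 kcal/mol; this step is one of the 39 steps counted.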